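`O=C(C(F)(F)F)/[CH:7]=[S+:8]/[O-:9].C[C:5](C)=[CH:6]CC#N`

The ring in which the bonds change has five atoms at the saddle point, C7, S8, O9, C6 and C5, and the reaction as drawn is `O=C(C(F)(F)F)/[CH:7]=[S+:8]/[O-:9].C[C:5](C)=[CH:6]CC#N>>C[C:5]1(C)[C@@H:7](C(=O)C(F)(F)F)[S:8][O:9][C@H:6]1CC#N`. The step drawn here, read from left to right, is a 1,3-dipolar cycloaddition of a sulfine (a thiocarbonyl oxide) to an alkene. This sulfine has two forms, and this step starts from the one with the larger group on carbon across from the oxygen; its barrier and reaction energy count from that form alone.

Reading the left side: C7 carries a hydrogen and the carbonyl group with its trifluoromethyl group, and it is double-bonded to S8, which holds O9 with its negative charge. In the other molecule C5 bears two methyl groups, C6 bears a hydrogen and the cyanomethyl group, and a double bond joins the two. On the right side two bonds form: C7-C5 forms and O9-C6 closes the ring. C7-S8 drops to a single bond, and C5-C6 drops to a single bond. Reading the product ring: C5, with its two methyl groups, is bonded to C7, and C6, with the cyanomethyl group, is bonded to O9. The saddle point of this step is endo, and in it the carbonyl group on C7 is s-cis to the reacting C7-S8 double bond.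

The saddle point and the minima on both sides were optimised at B3LYP-D3(BJ)/def2-SVP. How high is the climb from the separated molecules? How far does that number differ from level to level at this one saddle point? And what does each level give for the reaction energy? Each barrier here belongs to its level, and I write each one down with that level attached.

For these notes, energies are given in electronic energy at B3LYP-D3(BJ)/def2-SVP in the gas phase and a barrier is counted from the separated molecules, unless something else is named. Start with the level that found the geometry. The calculation gives a 6.1 kcal/mol barrier above the separated molecules, in electronic energy at B3LYP-D3(BJ)/def2-SVP in the gas phase. For the step as a whole it finds a reaction energy that comes to -44.0 kcal/mol between the separate, relaxed molecules of the two sides, in electronic energy at B3LYP-D3(BJ)/def2-SVP in the gas phase.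

The structures stay as they are from here on. The first single point comes to a 19.9 kcal/mol barrier above the separated molecules, in electronic energy at M06-2X/def2-TZVP//B3LYP-D3(BJ)/def2-SVP in the gas phase. What is the shift against the geometry's own level? In electronic energy in the gas phase, the change from B3LYP-D3(BJ)/def2-SVP to M06-2X/def2-TZVP//B3LYP-D3(BJ)/def2-SVP raises the barrier, counted from the separated molecules, by 13.8 kcal/mol. The same single point has a reaction energy that comes to -37.8 kcal/mol between the separate, relaxed molecules of the two sides, in electronic energy at M06-2X/def2-TZVP//B3LYP-D3(BJ)/def2-SVP in the gas phase.

The second single point comes to a 12.9 kcal/mol barrier above the separated molecules, in electronic energy at ωB97X-D/def2-SVP//B3LYP-D3(BJ)/def2-SVP in the gas phase. And the shift for this one? In electronic energy in the gas phase, the change from B3LYP-D3(BJ)/def2-SVP to ωB97X-D/def2-SVP//B3LYP-D3(BJ)/def2-SVP raises the barrier, counted from the separated molecules, by 6.8 kcal/mol. For the step as a whole, this single point has a reaction energy that comes to -49.5 kcal/mol between the separate, relaxed molecules of the two sides, in electronic energy at ωB97X-D/def2-SVP//B3LYP-D3(BJ)/def2-SVP in the gas phase.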